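Before any number, what do the drawings themselves show? In the azide `N#Cc1cccc([N:3]=[N+:6]=[N-:4])c1`, N3 carries the aryl ring, and that ring has a cyano group on it; N6 is the central nitrogen and N4 is the terminal one, bearing nothing. In the alkene `C[C:8](C(=O)C(F)(F)F)=[CH2:2]`, C2 is a methylene end with two hydrogens, while C8 bears a methyl group and a trifluoroacetyl group. So one reacting end of each molecule is substituted and the other is not.

What has to be known next is how these ends can pair. One pairing is drawn as `N#Cc1cccc([N:3]=[N+:6]=[N-:4])c1.C[C:8](C(=O)C(F)(F)F)=[CH2:2]>>C[C@@:8]1(C(=O)C(F)(F)F)[N:3](c2cccc(C#N)c2)[N:6]=[N:4][CH2:2]1`: N3-C8 forms and N4-C2 forms, and the substituted carbon lands on the substituted nitrogen. The other pairing is drawn as `N#Cc1cccc([N:3]=[N+:6]=[N-:4])c1.C[C:8](C(=O)C(F)(F)F)=[CH2:2]>>C[C@@:8]1(C(=O)C(F)(F)F)[N:4]=[N:6][N:3](c2cccc(C#N)c2)[CH2:2]1`: N3-C2 forms and N4-C8 forms, and the substituted carbon lands on the terminal nitrogen. Each product has a ring of five atoms, and in each C8-C2 and N3-N6 drop to single bonds. The two paths take their names from these pairings: substituted carbon at substituted nitrogen, and substituted carbon at terminal nitrogen.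

Which pairing would one bet on from the structures alone? The forecaster mistook N4 for the stronger donor of the two azide ends, which is in fact the substituted nitrogen, N3. It reasoned that C2 would be the alkene end where the accepting orbital is concentrated. The forecaster argued that N4 and C2 should therefore pair, with N3 closing onto C8. On that mistaken premise about N4, the forecaster thought that the competing pairing would mismatch the orbital coefficients at both ends. It thought that the methyl and trifluoroacetyl groups on C8 would trim this preference and leave it standing. The forecaster expected that the substituted carbon at substituted nitrogen path would have the lower barrier.

The level is ωB97M-V/def2-TZVP//B3LYP-D3(BJ)/def2-SVP in the gas phase, the energies are given in electronic energy and a barrier is counted from the separated molecules, unless something else is named. For the two barriers, the blind forecast that the substituted carbon at substituted nitrogen path would have the lower barrier does not hold: the barrier in electronic energy above the separated molecules at ωB97M-V/def2-TZVP//B3LYP-D3(BJ)/def2-SVP in the gas phase on the substituted carbon at substituted nitrogen path, 16.8 kcal/mol, and that on the substituted carbon at terminal nitrogen path, 16.5 kcal/mol, are about the same. How wide is the gap, then? Computed directly, the barrier in electronic energy above the separated molecules at ωB97M-V/def2-TZVP//B3LYP-D3(BJ)/def2-SVP in the gas phase of the substituted carbon at terminal nitrogen path and that of the substituted carbon at substituted nitrogen path lie 0.3 kcal/mol apart, which counts as about the same. The substituted carbon at terminal nitrogen path and the substituted carbon at substituted nitrogen path lie too close to name a winner.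

Do the two transition states differ in shape? In each, the reacting atoms form a ring of five atoms, and each is s-trans: the oxygen of the non-reacting carbonyl group on C8 lies on the side of its bond to C8 away from the double bond between C2 and C8. That leaves the question of how far each new bond has come, and for that the terms need fixing. Charges are IAO charges and bond orders are Wiberg bond orders in the IAO basis, at B3LYP-D3(BJ)/def2-SVP.

Take the path that joins C8 to N3. In the calculation, N3-C8 has made 27% of its change in bond order at the transition state of the substituted carbon at substituted nitrogen path, and N4-C2 has made 48% of its change in bond order. N4-C2 is further along than N3-C8 at the transition state of the substituted carbon at substituted nitrogen path. Now the other path, where C8 meets N4: here N3-C2 has made 42% of its change in bond order at the transition state of the substituted carbon at terminal nitrogen path, and N4-C8 has made 32% of its change in bond order. Where do these saddle points stand between reactants and products? The transition state is early in both paths.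

What about the charges on the reacting atoms? At the substituted nitrogen's label, N3, the charge on N3 at the transition state of the substituted carbon at terminal nitrogen path, -0.15 e, is more positive than that at the transition state of the substituted carbon at substituted nitrogen path, -0.18 e. At N4, the charge on N4 at the transition state of the substituted carbon at substituted nitrogen path, -0.13 e, and that at the transition state of the substituted carbon at terminal nitrogen path, -0.12 e, are about the same. For the carbons, one saddle point has C8 with a charge of 0.00 e at the transition state of the substituted carbon at substituted nitrogen path, beside C2 with a charge of -0.25 e. The other saddle point has C8 with a charge of -0.05 e at the transition state of the substituted carbon at terminal nitrogen path, beside C2 with a charge of -0.22 e.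

And the two products, measured against the separate molecules? The reaction energy in electronic energy between the separate, relaxed molecules of the two sides at ωB97M-V/def2-TZVP//B3LYP-D3(BJ)/def2-SVP in the gas phase on the substituted carbon at substituted nitrogen path, -26.0 kcal/mol, and that on the substituted carbon at terminal nitrogen path, -26.7 kcal/mol, are about the same. What do the barriers look like at the level of the geometries themselves? The barrier in electronic energy above the separated molecules at B3LYP-D3(BJ)/def2-SVP in the gas phase on the substituted carbon at substituted nitrogen path, 9.5 kcal/mol, and that on the substituted carbon at terminal nitrogen path, 10.4 kcal/mol, are about the same.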